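We begin with what the forecaster could see and what it could not. It had the drawn structures, the bonds that change, the level and the medium, and it had no number from the calculation. On the board stands `C[C:7]1=[N+:4]([O-:8])CCC1.C[C:2]#[C:6]CC#N>>C[C@:7]12CCC[N:4]1[O:8][C:2](C)=[C:6]2CC#N`. The step drawn here, read from left to right, is a 1,3-dipolar cycloaddition of a nitrone to an alkyne. Partner A is `C[C:7]1=[N+:4]([O-:8])CCC1`, which bears N4, C7 and O8, and partner B is `C[C:2]#[C:6]CC#N`, which bears C2 and C6.

Let us read the drawing slowly. C7 carries a methyl group and sits in a five-membered ring with N4, and O8 hangs on N4. C2 carries a methyl group, and C6 carries a cyanomethyl group. Two bonds form, C7-C6 and O8-C2, and the new ring holds C7, C6, C2, O8 and N4.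

From here the forecaster had only reasoning to go on. The forecaster reasoned that the methylene would insulate the cyano group from the triple bond. It concluded that the alkyne would be poorly activated. The forecaster thought that the filled orbital of the nitrone would govern the reaction, with its largest weight on oxygen. It expected the oxygen-carbon distance at the transition state to be the shorter of the two forming bonds, and it expected the carbon-carbon bond at the methyl-bearing C7 to stay the longer one. The forecaster judged that a rigid cyclic nitrone would help the barrier. It reasoned that the substituted nitrone carbon and the internal alkyne would push the barrier up. The forecaster pictured a partly bent alkyne and two long bonds at the transition state. It concluded that the transition state would be central.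

Now we turn to the calculation. The level is ωB97M-V/def2-TZVP//B3LYP-D3(BJ)/def2-SVP in the gas phase, the energies are given in electronic energy and a barrier is counted from the complex of the two partners, unless something else is named. The path runs in one stage, and the saddle point carries a single imaginary frequency of 397i cm-1.

We look at the carbon-carbon contact there. The optimised structure has a C7-C6 distance of 2.24 Å at the transition state. The forecast of 2.30 Å for C7-C6 turned out 0.06 Å too long, which counts as a hit.

Across the ring, on the oxygen side, the optimised structure has an O8-C2 distance of 2.05 Å. The forecast of 2.12 Å for O8-C2 turned out 0.07 Å too long, which counts as a hit.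

For comparison, the end of the path has a C7-C6 distance of 1.52 Å at the product end of the path and an O8-C2 distance of 1.35 Å.

What does it cost to reach this geometry? The electronic distortion energy of partner A at B3LYP-D3(BJ)/def2-SVP in the gas phase, 15.6 kcal/mol, and that of partner B, 14.9 kcal/mol, are about the same. Against that stands an electronic interaction energy of -22.8 kcal/mol between the two distorted partners at the transition state at B3LYP-D3(BJ)/def2-SVP in the gas phase. Next comes a barrier of 7.6 kcal/mol at B3LYP-D3(BJ)/def2-SVP in the gas phase, in electronic energy, above the separated molecules. The climb that concerns us comes out as a barrier of 21.7 kcal/mol at ωB97M-V/def2-TZVP//B3LYP-D3(BJ)/def2-SVP in the gas phase, in electronic energy, above the complex of the two partners. The blind forecast of 21.0 kcal/mol for the barrier in electronic energy above the complex of the two partners at ωB97M-V/def2-TZVP//B3LYP-D3(BJ)/def2-SVP in the gas phase turned out 0.7 kcal/mol too low, which counts as a hit.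

Beyond the saddle point lies a -40.8 kcal/mol reaction energy at ωB97M-V/def2-TZVP//B3LYP-D3(BJ)/def2-SVP in the gas phase, in electronic energy, between the minima at the two ends of the path.

Now to the electrons and the bonds. By bond order is meant the Wiberg bond order in the IAO basis, by charge the IAO charge, at B3LYP-D3(BJ)/def2-SVP. Between the frontier orbitals, the gap from the HOMO of partner A to the LUMO of partner B at B3LYP-D3(BJ)/def2-SVP, 5.8 eV, is smaller than the gap from the HOMO of partner B to the LUMO of partner A at B3LYP-D3(BJ)/def2-SVP, 7.3 eV. At the saddle point, partner A has given up 0.08 e of charge at the transition state, and partner B has taken up 0.08 e of charge at the transition state.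

How far have the bonds come at this point? In the calculation we read a C7-C6 bond order of 0.32 at the transition state and an O8-C2 bond order of 0.34. Around the ring stand a C7-N4 bond order of 1.34, a C6-C2 bond order of 2.39 and an N4-O8 bond order of 1.22. C7-C6 and O8-C2 are about equally far along at the transition state, with a synchronicity of 0.99 at the transition state. On average the two forming bonds stand at 32% of their change in bond order at the transition state. The blind forecast that the transition state would be central does not hold: the transition state is early.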